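The bonds to be made in `C/[N:4]=[N+:5](\C)[N-:8]C(=O)C(F)(F)F.C1CC1[CH:6]=[CH2:7]>>C[N:4]1[N:5](C)[N:8](C(=O)C(F)(F)F)[CH2:7][C@H:6]1C1CC1` are N4-C6 and N8-C7, and N4-N5 and C6-C7 each drops to a single bond. The step drawn here, read from left to right, is a 1,3-dipolar cycloaddition of an azimine to an alkene. The azimine is an open chain of three nitrogen atoms, running N4, N5, N8. N4, at one end of the chain, carries a methyl group and is joined to N5 by the double bond of the chain. N5, the middle atom, bears a second methyl group and the formal positive charge. N8, at the other end, bears the formal negative charge and a trifluoroacetyl group: the carbonyl carbon of that group is bonded directly to N8, and it carries the trifluoromethyl group. The alkene partner has its double bond between C6 and C7. C6 is the substituted carbon, bearing one hydrogen and the cyclopropyl group, which is attached through one carbon of its three-membered ring. C7 is the methylene end, with two hydrogens. The new bonds pair the methyl-bearing end N4 with the cyclopropyl-bearing carbon C6, and the acylated end N8 with the methylene end C7. The product has a new five-membered ring made up of N4, N5, N8, C7 and C6, and the formal charges of N5 and N8 are gone from it. C6 is now a stereocentre, drawn with one defined configuration. In this class two molecules meet at the saddle point; its barriers here are measured from the separated molecules, at B3LYP-D3(BJ)/def2-SVP, on that level's own geometries and harmonic frequencies, each gas ideal at 1 atm, 298.15 K. The transition state computed for this step is the endo one. From electronic to Gibbs free energy a barrier adds three changes: zero-point energy, thermal enthalpy, and entropy times minus the temperature. In electronic energy the barrier is 4.1 kcal/mol, in free energy 20.7 kcal/mol: this step's correction comes to +16.6 kcal/mol. Taken alone the entropy term amounts to +15.5 kcal/mol; joining two freely moving molecules into one unit at the saddle point trades translation and rotation for vibration. 198 steps counted for the class: a median correction of +15.4 kcal/mol, four in five between +14.1 kcal/mol and +16.4 kcal/mol; this step's correction lies over that range. Adding 15.4 kcal/mol to the electronic barrier of each of these steps gave the one in free energy to within 1.3 kcal/mol in at least four cases in five: the margin to keep. For this step the sum is 19.5 kcal/mol, the computed barrier 20.7 kcal/mol: a gap of 1.2 kcal/mol, inside the margin; the margin is the longer of that range's two sides from the median, so a step beyond the end nearer the median can still lie inside it. On the same geometries the more reliable ωB97M-V/def2-TZVP gives this step an electronic barrier of 13.0 kcal/mol.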